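`CC[C:1](=[CH2:6])[CH2:9][S@+:8](C)[CH2-:2]`

Two bonds are at stake, C6-C2 to be made and C9-S8 to be broken, in the reaction as drawn: `CC[C:1](=[CH2:6])[CH2:9][S@+:8](C)[CH2-:2]>>CC[C:1]([CH2:6][CH2:2][S:8]C)=[CH2:9]`. As drawn, from left to right, this step is a [2,3]-sigmatropic rearrangement of an allylic sulfonium or ammonium ylide. The reactant, `[CH2:6]=[C:1](CC)[CH2:9][S@@+:8]([CH2-:2])C`, is overall neutral and carries two formal charges: a positive one on sulfur S8 and a negative one on carbon C2. S8 bears three carbon groups: a methyl group, the methylene carbon C2 and the methylene carbon C9. These three groups differ, and S8 is drawn as a stereocentre of defined configuration. C2 has two hydrogens and is bonded to S8 alone. C9 also has two hydrogens and links S8 to C1. C1 bears an ethyl group and is joined by a double bond to C6, a terminal methylene carbon. Counted along the chain through C9 and C1, C6 stands three bonds from S8, while C2 stands one bond from S8 on the other side. C2 and C6 share no bond in the reactant. In the step, C6-C2 forms between the carbon with the negative formal charge and the terminal alkene carbon, and C9-S8 breaks. C1-C9 rises to a double bond, and C6-C1 drops to a single bond. S8 stays attached to C2 and to its methyl group, and the ethyl group stays on C1. At the saddle point, the reacting atoms C1, C6, C2, S8 and C9 form a ring of five atoms. The product, `[CH2:9]=[C:1](CC)[CH2:6][CH2:2][S:8]C`, is an isomer of the reactant and carries no formal charges: two linked methylene carbons, C6 and C2, now join C1 to a sulfur with two carbon groups, no stereocentre remains at S8, and C9 is the new terminal methylene carbon. B3LYP-D3(BJ)/def2-SVP, gas phase, for energies, geometries and harmonic frequencies alike; in this class one molecule passes through the saddle point, and both barriers count from the reactant at its lowest located minimum. Zero-point energy is what a molecule's vibrations keep at absolute zero; a barrier takes in its change from starting point to saddle point. This reaction's barrier: 2.2 kcal/mol in electronic energy, 1.4 kcal/mol with zero-point energy; the correction is -0.8 kcal/mol. Over 31 counted reactions of the class: a median of -0.8 kcal/mol, -1.2 kcal/mol to -0.5 kcal/mol for four in five. Taking 0.8 kcal/mol off the electronic barrier of each of these reactions gave the one with zero-point energy to within 0.4 kcal/mol in at least four cases in five: the margin to keep. For this reaction the median correction gives 1.4 kcal/mol, the computed barrier 1.4 kcal/mol: a gap of 0.0 kcal/mol, inside the margin.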